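Student: How high is the barrier for pushing carbon monoxide out of this oxime ester, and how close could somebody come who saw only the drawing?

Start with what the forecaster could see. It had the reactant `C[O:3][C:8](=[O:9])/[C:5](C)=N\O`, the two products `[O+:9]#[C-:8]` and `C[O:3]/[C:5](C)=N\O`, the list of bonds that change, and the method and medium to be used. It had no energy, no length and no bond order from any calculation.

The drawing itself says a good deal. The methoxy oxygen O3 sits on the carbonyl carbon C8, and C8 is joined to the oxime carbon C5, which also bears a methyl group. In the products O3 stands on C5, and C8 has left with O9 as carbon monoxide. C5-O3 forms, C8-C5 breaks, and C8-O3 breaks. The three atoms C5, C8 and O3 make up a three-membered ring at the saddle point, with O9 outside it.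

From there the forecaster reasoned as follows. It pictured the methoxy oxygen shifting from one carbon to its neighbour while the carbonyl carbon is expelled. The forecaster argued that C8 would have to give up two sigma bonds while building the lone pair and the triple bond of carbon monoxide. The forecaster thought that an oxygen bridging two carbons with only lone pairs to offer would stabilise that arrangement poorly. In the forecaster's view the oxime group and the methyl group on C5 would give limited support to cation-like character developing there. A very high barrier was therefore expected. The forecaster judged that the products would not lie strongly below the reactant, so it expected a saddle point midway along the path. As to lengths, C8-C5 was expected to be well stretched at the saddle point. C8-O3 was expected to be elongated too but somewhat less, since the forecaster pictured the oxygen still partly bonded to both carbons.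

Now to the calculation, beginning with geometry. The carbon-carbon bond of the ring appears as C8-C5 measuring 1.52 Å at the reactant end of the path, and the optimised saddle point has C8-C5 measuring 1.57 Å at the transition state. On this bond, the forecast of 2.05 Å for C8-C5 is 0.48 Å longer than the calculated value. The ester bond to the methoxy oxygen starts as C8-O3 measuring 1.34 Å at the reactant end of the path, and the saddle point shows C8-O3 measuring 1.88 Å at the transition state. The forecast of 1.85 Å for C8-O3 is 0.03 Å shorter than the calculated value and counts as a hit. The new bond is found as C5-O3 measuring 1.70 Å, on its way to C5-O3 measuring 1.35 Å at the product end of the path.

Lengths say one thing, bond orders another; a word on conventions: charges are IAO charges and bond orders are Wiberg bond orders in the IAO basis, at B3LYP-D3(BJ)/def2-SVP. By that count, C8-O3 has made 62% of its change in bond order at the transition state, and C5-O3 has made 46% of its change in bond order. For the carbon-carbon bond, C8-C5 has made 13% of its change in bond order. Side by side, the bond order of C8-O3 at the transition state, 0.43, is smaller than that of C8-C5, 0.80. As for the sequence, along the path C8-O3 changes before C8-C5, and along the path C8-C5 lags behind C5-O3. Still, along the path the bonds change in one stage. Over the whole set, the three forming and breaking bonds have made 40% of their change in bond order on average at the transition state. Where the saddle point lies on the path: the blind forecast that the transition state would be central holds: the saddle point is central.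

The charges move along with this. O3 carries a charge of -0.31 e on O3 at the reactant end of the path and then a charge of -0.41 e on O3 at the transition state. C5 carries a charge of 0.08 e on C5 at the reactant end of the path and then a charge of 0.25 e on C5 at the transition state.

That leaves your actual question, the energy. The convention comes once: unless something else is named, an energy here is an electronic energy at ωB97M-V/def2-TZVP on geometries from B3LYP-D3(BJ)/def2-SVP in the gas phase, and a barrier is counted from the minimum at the reactant end of the path. Between the two ends the calculation finds a reaction energy in electronic energy between the minima at the two ends of the path at ωB97M-V/def2-TZVP//B3LYP-D3(BJ)/def2-SVP in the gas phase that comes to 10.3 kcal/mol. The climb to the three-membered arrangement comes out as a barrier of 74.1 kcal/mol in electronic energy above the minimum at the reactant end of the path at ωB97M-V/def2-TZVP//B3LYP-D3(BJ)/def2-SVP in the gas phase. Set against that number, the blind forecast of 72.0 kcal/mol for the barrier in electronic energy above the minimum at the reactant end of the path at ωB97M-V/def2-TZVP//B3LYP-D3(BJ)/def2-SVP in the gas phase lies 2.1 kcal/mol under the calculated value.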